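Let us put the step on the board and read it slowly: `O=[N+]([O-])c1ccc(-c2ccc(S[C@@H]3O[C@H](CO)[C@H](O)[C@H](O)[C@H]3[OH:7])cc2)cc1.CC(C)[C:9](=O)[n+:3]1ccc(N2CCCC2)cc1.CC(=O)[O-:1]>>CC(C)[C:9](=O)[O:7][C@@H]1[C@@H](O)[C@@H](O)[C@@H](CO)O[C@H]1Sc1ccc(-c2ccc([N+](=O)[O-])cc2)cc1.CC(=O)[OH:1].c1c[n:3]ccc1N1CCCC1`.

The forecaster thought of charge: in the gas phase the cation and the acetate should attract each other strongly. It reasoned that moving from separated ions to neutral products should keep the barrier down. Then the forecaster reasoned that other features should push the barrier up. It argued that the pyrrolidino group should stabilise the cation and make C9 less electrophilic. The branched isopropyl group beside C9 should hinder the approach of O7. The secondary ring hydroxyl next to the arylthio group should add hindrance of its own. The forecaster assumed that the ion pair would have to reorganise in part so that acetate could reach H7. From these points the forecaster inferred a figure for the barrier, counted from the bound ion pair.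

We would then ask what the transition state should look like, as the forecaster did. The forecaster reasoned that the hydroxyl would need to gain nucleophilicity before it could bond. It argued that acetate should be a strong base in the gas phase. The forecaster expected H7 to stand close to O1, with H7-O1 only slightly longer than a normal hydroxyl bond. It expected H7 to be shared with O7 all the same. The forecaster reasoned that a strongly electrophilic carbon would need only a moderate approach by the developing alkoxide. It expected O7-C9 to be partly formed, clearly longer than the final ester bond and inside contact distance.

Now we turn to the calculation. In kind, the step is an acyl transfer from an acyl pyridinium ion to an alcohol, with a carboxylate taking the proton. Behind energies and coordinates stands OrbMol v2 (a neural network potential). The potential mimics ωB97M-V with def2-TZVPD. Electronic energies were corrected by a small network trained on similar steps at the potential's target DFT level. The measure is gas-phase electronic energy, from the path's first minimum; at the reactant end the molecules form one complex.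

We begin with the height of the step, and for that the computation gives a barrier of 9.6 kcal/mol. The blind guess of 12.0 kcal/mol for the barrier lay 2.4 kcal/mol too high. For the step as a whole we write down an energy change of -10.2 kcal/mol from start to end of the path, with the products still together as one complex. The barrier starts from one arrangement and conformer of the partners, and a lower one is not ruled out.

Now the geometry. On our board O7-C9 and H7-O1 form, while C9-N3 and O7-H7 break. We take the two breaking bonds to begin with. In the reactant we read a C9-N3 distance of 1.46 Å at the start of the path and an O7-H7 distance of 1.00 Å at the start of the path. At the transition state the same two bonds show a C9-N3 length of 1.52 Å at the transition state and an O7-H7 distance of 1.43 Å in the transition structure. The bond orders are Wiberg's, taken from GFN2-xTB. On that count we have C9-N3 with a bond order of 0.84 at the transition state and O7-H7 with a bond order of 0.20.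

We come next to the carbon-oxygen bond that forms, O7-C9. The product has O7-C9 at 1.37 Å at the product end of the path. The saddle point has O7-C9 with a bond order of 0.30 in the transition state and an O7-C9 distance of 2.00 Å in the transition structure. The guess of 1.75 Å for O7-C9 came out 0.25 Å too short.

That leaves the bond between O1 and H7 on our board. The product has an H7-O1 separation of 0.97 Å at the product end. The saddle point has H7-O1 with a bond order of 0.64 at the saddle and an H7-O1 distance of 1.06 Å at the saddle point. As for the proton, the forecast of 1.12 Å for H7-O1 lay 0.06 Å too long. Zero-point energy is missing from the electronic energies, and a hydrogen moves in this step. The path ends with the pyridine off the carbon, and a shallow adduct in between cannot be ruled out at the reference level.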